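In `C[N+:8](=[CH2:7])[N-:5]C(=O)C(F)(F)F`, the methylene carbon C7 is double-bonded to N8, a nitrogen with a formal positive charge that also carries a methyl group. N8 is bonded in turn to N5, which has a formal negative charge and carries the trifluoroacetyl group. In `O=[N+]([O-])[CH:3]=[CH2:4]`, C3 carries the nitro group and C4 is the unsubstituted methylene end of the double bond. The product is drawn as `C[N:8]1[CH2:7][CH2:4][C@H:3]([N+](=O)[O-])[N:5]1C(=O)C(F)(F)F`. Its five-membered ring has two neighbouring nitrogen atoms. As drawn, from left to right, this step is a 1,3-dipolar cycloaddition of an azomethine imine to an alkene.

Setting the two sides of the drawing against each other shows what has to change. Two bonds form, C7-C4 and N5-C3: the first joins the two methylene carbons, and the second joins the nitrogen with the formal negative charge to the carbon with the nitro group. C7-N8 drops to a single bond, and C4-C3 drops to a single bond. In the product, C3 still carries the nitro group, N5 keeps the trifluoroacetyl group and N8 keeps the methyl group. C3 is also the one stereocentre drawn there.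

Along the path, unless something else is named, barriers are counted from the complex of the two partners and given in electronic energy, in the gas phase, at B3LYP-D3(BJ)/def2-SVP. Bond orders are Wiberg bond orders in the IAO basis. The pairs to watch are C7 with C4 and N5 with C3: the point at 26% of the stretch of the path in which the bonds change has an electronic energy at B3LYP-D3(BJ)/def2-SVP in the gas phase of 6.8 kcal/mol above the complex of the two partners, with 2.41 Å for C7-C4 (bond order 0.17), 2.46 Å for N5-C3 (0.12).

Where does the transition state lie? The transition state comes at 43% of the stretch of the path in which the bonds change. The climb to it comes out as a barrier that comes to 9.5 kcal/mol above the complex of the two partners, in electronic energy at B3LYP-D3(BJ)/def2-SVP in the gas phase. Beside it stands a barrier that comes to 14.7 kcal/mol above the complex of the two partners, in electronic energy at ωB97M-V/def2-TZVP//B3LYP-D3(BJ)/def2-SVP in the gas phase.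

Is this transition state early or late by the measure of the bond orders? Early or late is judged here by the bond orders: on average the two forming bonds have come 34% of their way at the transition state (early under 40%, late over 60%), which makes it early; the place on the way, in per cent of the stretch, is a second measure. Which of the two new bonds has come further at that point? At the transition state, N5-C3 is less advanced than C7-C4. And do the two bonds change together or one after the other? Along the path C7-C4 changes before N5-C3. C7-C4 has made half of its change by 46% of the stretch of the path in which the bonds change, and N5-C3 has made half of its change by 70% of that stretch. Along the path the bonds change in one stage.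

Attention returns to C7-C4 and N5-C3: the point at 99% of the stretch of the path in which the bonds change has an electronic energy at B3LYP-D3(BJ)/def2-SVP in the gas phase of 23.1 kcal/mol below the complex of the two partners, with 1.55 Å for C7-C4 (bond order 0.97), 1.56 Å for N5-C3 (0.92). The point at 99% of that stretch is not the path's end: its energy stands 13.4 kcal/mol above the minimum at the product end of the path. The calculation gives a -36.5 kcal/mol reaction energy between the minima at the two ends of the path, in electronic energy at B3LYP-D3(BJ)/def2-SVP in the gas phase.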